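`[CH:5]#[CH:9].C1CC([S:2][OH:6])C1>>C1CC([S@:2]([CH:9]=[CH2:5])=[O:6])C1`

`[CH:5]#[CH:9].Brc1ccc([S:2][OH:6])cc1>>Brc1ccc([S@@:2]([CH:9]=[CH2:5])=[O:6])cc1`

One class holds both reactions shown: taken from left to right as drawn, either one is a syn addition of a sulfenic acid to an alkyne over five centres, giving the vinyl sulfoxide.

The single change between the two reactions is the group on S2: in the cyclobutyl member a cyclobutyl group, a ring of four carbon atoms, and in the 4-bromophenyl member a 4-bromophenyl group, a benzene ring with a bromine atom on the carbon opposite the one bonded to S2. In each member the left-hand side holds two molecules: ethyne, with C5 and C9 joined by a triple bond, and the sulfenic acid, in which S2 is bonded to O6 and O6 carries H6. The right-hand side holds one molecule, the vinyl sulfoxide, with its vinyl group attached to S2 through C9. Two bonds are new on that side, C5-H6 and C9-S2, and O6-H6 is gone. C5-C9 is a double bond there, and the sulfur-oxygen bond, single on the left, is double. On both sides the changed group stands directly on S2, an atom whose bonds change; on the right-hand side S2 links it to C9. The bromine atom of the 4-bromophenyl member lies further off, across the ring from S2.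

What is compared throughout is the reaction energy at B3LYP-D3(BJ)/def2-SVP in the gas phase; a reaction energy is, for both members, the difference between the separate, relaxed molecules of the two sides, left-hand side subtracted from right-hand side; structures are not part of the comparison: reactants and products are those of B3LYP-D3(BJ)/def2-SVP, and so are the harmonic frequencies; lower means more negative or less positive, and a lower member is named only where the two differ by more than 1.0 kcal/mol; in the free energies the temperature is 298.15 K and each molecule is an ideal gas at 1 atm; where two molecules become one, the free motion of two is traded for vibration in one, and the entropy so lost puts the reaction energy in free energy above the electronic one.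

The cyclobutyl member's reaction energy in electronic energy amounts to -29.4 kcal/mol, the 4-bromophenyl member's to -26.1 kcal/mol: the cyclobutyl member is lower in reaction energy by 3.3 kcal/mol.

For the reaction energy in free energy the calculation returns -16.2 kcal/mol for the cyclobutyl member and -13.0 kcal/mol for the 4-bromophenyl member; the cyclobutyl member's reaction energy is the lower of the two, by 3.2 kcal/mol.

Subtracting the cyclobutyl member's reaction energy from the 4-bromophenyl member's gives the energy of a formal exchange: the 4-bromophenyl member's reaction forwards, the cyclobutyl member's backwards.

The shifts from electronic energy to free energy are +13.2 kcal/mol (the cyclobutyl member) and +13.1 kcal/mol (the 4-bromophenyl member); that takes the difference from +3.3 kcal/mol to +3.2 kcal/mol: a change of 0.1 kcal/mol.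

From 172 reactions of this class 217 pairs were formed and counted: by size, reaction energies shift by 14.9 kcal/mol in the median and differences change by 0.4 kcal/mol; eight in ten differences change by no more than 0.8 kcal/mol; a lower member is named in electronic energy in 144 pairs; in free energy that member stays lower in 135, gives way in none, and the call is too close in 9; that count includes this pair.

Looking ahead to the next pair of this class, the difference in electronic energy is kept as the estimate in free energy, with 0.8 kcal/mol either way covering eight cases out of ten; the lower member stays the lower in 135 of 144 pairs that can be ranked; the 0.4 kcal/mol of a difference compares with 14.9 kcal/mol for a reaction energy on its own: at least double; agreement between the two settings is counted; the accuracy of the harmonic treatment is a separate matter.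

This pair: a change of 0.1 kcal/mol in the difference, within the 0.8 kcal/mol that covers eight pairs in ten; in electronic energy as in free energy, the lower reaction energy belongs to the cyclobutyl member.

How often such an estimate holds was counted on some computed cases of the class; for further cases it may hold less often.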